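`CCOc1cc[n:8]cc1.C=CC[CH2:1][Cl:5]`

Read from the drawing, N8 is the ring nitrogen of `CCOc1cc[n:8]cc1`, with an ethoxy group on the ring carbon para to N8, and C1 is the methylene carbon of `C=CC[CH2:1][Cl:5]`, bearing Cl5 and two hydrogens. One further methylene group separates C1 from a terminal carbon-carbon double bond. Both partners are neutral as drawn. The right side of the scheme is the cation `C=CC[CH2:1][n+:8]1ccc(OCC)cc1`, with its formal positive charge on N8, beside the anion `[Cl-:5]`. One bond forms and one breaks: N8-C1 forms, C1-Cl5 breaks. The step drawn here, read from left to right, is a Menshutkin-type alkylation of an azine at nitrogen by an alkyl halide.

From these structures the forecaster reasoned that the ethoxy group would feed electron density through the ring onto N8. It judged that back-side approach to C1 would be open, but it thought that the fairly strong bond to chlorine would still cost energy. The forecaster argued that the double bond would stand too far from C1 to offer electronic help. It reasoned that the polar medium would favour the charge-separating transition state. The forecaster assumed that both bond changes would pass through a single transition state in one stage. It expected the carbon-chlorine bond to be considerably stretched while the nitrogen-carbon bond was still forming. The forecaster concluded that C1-Cl5 would change earlier and that the transition state would be central.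

What follows is electronic energy at B3LYP-D3(BJ)/ma-def2-SVP (with p functions on hydrogen) in a conductor-like polarizable continuum model of acetonitrile wherever nothing else is named, with each barrier counted from the complex of the two partners; the geometries were optimised in that medium too. Bond orders are Wiberg bond orders in the IAO basis.

Where on the path does the transition state lie? The transition state comes at 39% of the stretch of the path in which the bonds change. The blind forecast that the transition state would be central does not hold: judged by how far the bond changes have come at the transition state, 38% on average (under 40% early, over 60% late), the transition state is early; the per cent of the stretch says where it lies on the way, which is another measure.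

The atoms to watch are N8, C1 and Cl5: 39% into the stretch of the path in which the bonds change, the electronic energy at B3LYP-D3(BJ)/ma-def2-SVP (with p functions on hydrogen) in a conductor-like polarizable continuum model of acetonitrile stands at 17.0 kcal/mol above the complex of the two partners; N8-C1 is 2.25 Å long (bond order 0.27), C1-Cl5 is 2.31 Å long (0.50).

How high is the climb? The climb comes out as a barrier of 22.7 kcal/mol in electronic energy above the complex of the two partners at ωB97M-V/def2-TZVP//B3LYP-D3(BJ)/ma-def2-SVP (with p functions on hydrogen) in a conductor-like polarizable continuum model of acetonitrile. The path itself carries a barrier of 17.0 kcal/mol in electronic energy above the complex of the two partners at B3LYP-D3(BJ)/ma-def2-SVP (with p functions on hydrogen) in a conductor-like polarizable continuum model of acetonitrile. The blind forecast of 20.0 kcal/mol for the barrier in electronic energy above the complex of the two partners at B3LYP-D3(BJ)/ma-def2-SVP (with p functions on hydrogen) in a conductor-like polarizable continuum model of acetonitrile came out 3.0 kcal/mol too high.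

Do N8-C1 and C1-Cl5 change together or one after the other? The blind forecast that C1-Cl5 would change before N8-C1 along the path holds: along the path N8-C1 lags behind C1-Cl5. At the transition state, N8-C1 is less advanced than C1-Cl5. In terms of the path, C1-Cl5 reaches half of its change at 41% of the stretch of the path in which the bonds change, and N8-C1 reaches half of its change at 57% of that stretch.

The blind forecast that the path would run in one stage holds: along the path the bonds change in one stage.

Returning to N8 and Cl5 on the far side of the saddle point, 96% into the stretch of the path in which the bonds change, the electronic energy at B3LYP-D3(BJ)/ma-def2-SVP (with p functions on hydrogen) in a conductor-like polarizable continuum model of acetonitrile stands at 9.1 kcal/mol below the complex of the two partners; N8-C1 is 1.66 Å long (bond order 0.84), C1-Cl5 is 2.88 Å long (0.04). The point at 96% of that stretch is not the path's end: its energy stands 16.6 kcal/mol above the minimum at the product end of the path. The calculation gives a -25.7 kcal/mol reaction energy in electronic energy between the minima at the two ends of the path at B3LYP-D3(BJ)/ma-def2-SVP (with p functions on hydrogen) in a conductor-like polarizable continuum model of acetonitrile. On the same geometries the more reliable ωB97M-V/def2-TZVP gives this step a reaction energy of -18.4 kcal/mol.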